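`C/[N+:2]([O-:6])=[CH:9]/C1CC1.NC(=O)[CH:1]=[CH2:8]>>C[N:2]1[O:6][C@H:1](C(N)=O)[CH2:8][C@H:9]1C1CC1`

`C/[CH:9]=[N+:2](/C)[O-:6].NC(=O)[CH:1]=[CH2:8]>>C[C@H:9]1[N:2](C)[O:6][C@H:1](C(N)=O)[CH2:8]1`

The two reactions shown share their class: either one, taken from left to right as drawn, is a 1,3-dipolar cycloaddition of a nitrone to an alkene.

One group is changed between the two structures: a cyclopropyl group in the cyclopropyl member, a methyl group in the methyl member. On the left-hand side of each reaction stand two separate molecules. One is the nitrone, with a double bond between C9 and N2; N2 also bears O6 and a methyl group, and it carries the formal plus charge while O6 carries the formal minus charge. The other is an alkene, with the carbamoyl group on C1 and a methylene end at C8. On the right-hand side stands one molecule, a five-membered ring of N2, O6, C1, C8 and C9, and the formal charges are gone. For both members, C9-C8 forms and O6-C1 forms, while C9-N2 drops to a single bond and C8-C1 drops to a single bond. The changed group is bonded directly to C9 on both sides, so it stands on an atom whose bonds change: on the left-hand side C9 is the nitrone carbon, and on the right-hand side it is the ring carbon between N2 and C8.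

At neither level is a structure relaxed again: reactants and products stand as optimised at B3LYP-D3(BJ)/def2-SVP; lower means further towards the negative; at 1.0 kcal/mol or less apart, two reaction energies are too close to call; neither the kind of energy nor the medium changes: each number is an electronic reaction energy in the gas phase; both reaction energies are defined alike: the difference between the separate, relaxed molecules of the two sides, with the left-hand side subtracted. The reaction energies at B3LYP/def2-SVP are -23.4 kcal/mol (the cyclopropyl member) and -24.9 kcal/mol (the methyl member), so that the methyl member lies 1.5 kcal/mol lower. The cyclopropyl member has a reaction energy of -32.1 kcal/mol at B3LYP-D3(BJ)/def2-SVP, the methyl member one of -31.7 kcal/mol, 0.4 kcal/mol from each other: no lower member is named. The difference, the methyl member's reaction energy less the cyclopropyl member's, is itself a reaction energy: that of a formal exchange, the methyl member's reaction run forwards and the cyclopropyl member's run backwards. The step from B3LYP/def2-SVP to B3LYP-D3(BJ)/def2-SVP changes the reaction energy of the cyclopropyl member by -8.7 kcal/mol and that of the methyl member by -6.8 kcal/mol; the difference reads -1.5 kcal/mol at B3LYP/def2-SVP and +0.4 kcal/mol at B3LYP-D3(BJ)/def2-SVP and so changes by 1.9 kcal/mol. In this class, where 286 pairs of 353 reactions are counted, this change of level shifts a reaction energy by 6.9 kcal/mol and the difference within a pair by 0.7 kcal/mol, median sizes; in eight pairs out of ten the difference changes by at most 1.4 kcal/mol; ranking is possible at B3LYP/def2-SVP for 188 pairs: at B3LYP-D3(BJ)/def2-SVP the ranking comes out the same in 165, opposite in 2, too close to call in 21; this pair was itself counted. On a further pair from this class, take the difference as it stands at B3LYP/def2-SVP and use that value at B3LYP-D3(BJ)/def2-SVP: eight pairs out of ten stay within 1.4 kcal/mol; the ranking is kept in 165 of 188 ranked pairs; for a single reaction energy the median shift is 6.9 kcal/mol, two times the difference's 0.7 kcal/mol or more; whether either level is right in itself, these counts do not say. The rule, applied to this pair, misses by 1.9 kcal/mol, outside the 1.4 kcal/mol allowed; the ranking that can be given at B3LYP/def2-SVP, with the methyl member lower, is too close to call at B3LYP-D3(BJ)/def2-SVP.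

How often such an estimate holds was counted on some computed cases of the class; for further cases it may hold less often.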